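Which way does the formyl group shift on this ring, onto the carbon with the amide or away from it?

Let us begin with the molecule as drawn, `CN(C)C(=O)[C:4]1=[CH:2][CH:8]=[CH:9][C@@:7]1(C)[CH:5]=O`, and simply read it. The ring has five carbons. C7 is its one saturated carbon, and it carries a methyl group and the formyl group, whose carbon is C5. Now look at the two ring neighbours of C7. C4 bears the dimethylamide group, while C9 bears a hydrogen. C4 is double-bonded to C2, and C8 is double-bonded to C9. Both routes break C5-C7, and they part company over where C5 lands.

One path is the shift away from the group, `CN(C)C(=O)[C:4]1=[CH:2][CH:8]=[CH:9][C@@:7]1(C)[CH:5]=O>>CN(C)C(=O)[C:4]1=[C:7](C)[C@H:9]([CH:5]=O)[CH:8]=[CH:2]1`. In it C5-C9 forms and C5-C7 breaks. C7-C4 and C8-C2 each rise to a double bond, while C9-C8 and C2-C4 each drop to a single bond. C9 then holds the formyl group and a hydrogen.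

The rival path is the shift onto the substituted carbon, `CN(C)C(=O)[C:4]1=[CH:2][CH:8]=[CH:9][C@:7]1(C)[CH:5]=O>>CN(C)C(=O)[C@@:4]1([CH:5]=O)[CH:2]=[CH:8][CH:9]=[C:7]1C`. Its reactant is drawn as the mirror image of the one above, but either enantiomer can take either path. Here C5-C4 forms and C5-C7 breaks. C7-C9 and C2-C8 each rise to a double bond, while C4-C2 and C8-C9 each drop to a single bond. C4 then holds the formyl group and the dimethylamide group on one carbon.

What might one foresee from the drawing alone? The forecaster reasoned that the migrating formyl carbon would keep some electrophilic character. It thought that a receiving terminus rich in electrons would assist the shift. It reasoned that the dimethylamide group would pull density out of the diene, but mistakenly took the loss to be greatest at C4, whereas such an acceptor draws π density mainly from C2 and C9. From that mistaken premise, it expected the far end of the diene at C9 to be relatively richer. The forecaster expected that the shift away from the group would have the clearly lower barrier.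

Here the level is ωB97M-V/def2-TZVP//B3LYP-D3(BJ)/def2-SVP in the gas phase, energies are told in electronic energy and a barrier is measured from the reactant at its lowest located minimum, save where something else is named. The blind forecast that the shift away from the group path would have the lower barrier does not hold: the barrier in electronic energy above the reactant at its lowest located minimum at ωB97M-V/def2-TZVP//B3LYP-D3(BJ)/def2-SVP in the gas phase on the shift onto the substituted carbon path, 26.5 kcal/mol, and that on the shift away from the group path, 27.4 kcal/mol, are about the same.

Now let us walk each path up to its saddle point, and you will see what the two have in common. For the language of bond change, bond orders are Wiberg bond orders in the IAO basis, at B3LYP-D3(BJ)/def2-SVP. On the shift away from the group, the optimised structure has 1.90 Å for C5-C9 and 1.93 Å for C5-C7 at the transition state of the shift away from the group path. C5-C9 stands at 45% of its change in bond order, and C5-C7 stands at 57% of its change in bond order.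

Turn to the shift onto the substituted carbon, whose transition state has the amide carbonyl group s-trans to the reacting C4-C2 double bond. Its optimised structure has 1.96 Å for C5-C4 and 1.99 Å for C5-C7 at the transition state of the shift onto the substituted carbon path. C5-C4 stands at 42% of its change in bond order, and C5-C7 stands at 62% of its change in bond order.

Put the bond that both paths break side by side: C5-C7 at the transition state of the shift away from the group path, 1.93 Å, is shorter than that bond at the transition state of the shift onto the substituted carbon path, 1.99 Å. As for the position of the saddle points along their paths, the transition state is central in both paths.

So back to your question, and to the energies. The barrier in electronic energy above the reactant at its lowest located minimum at ωB97M-V/def2-TZVP//B3LYP-D3(BJ)/def2-SVP in the gas phase of the shift away from the group path and that of the shift onto the substituted carbon path lie 0.9 kcal/mol apart, which counts as about the same. The shift onto the substituted carbon path and the shift away from the group path lie too close to name a winner.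

Next, look at where the two paths end: the reaction energy in electronic energy between the reactant and the product, each at its lowest located minimum at ωB97M-V/def2-TZVP//B3LYP-D3(BJ)/def2-SVP in the gas phase on the shift onto the substituted carbon path, 3.1 kcal/mol, is higher than that on the shift away from the group path, 0.7 kcal/mol. A second pair of barriers comes from the geometry level itself, where the barrier in electronic energy above the reactant at its lowest located minimum at B3LYP-D3(BJ)/def2-SVP in the gas phase on the shift away from the group path, 26.1 kcal/mol, is higher than that on the shift onto the substituted carbon path, 24.6 kcal/mol.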